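`C[OH:5].[H]/N=[C:4](/C)[C@H:1](N)O`

The ring of atoms in which the bonds change is, at the saddle point, a ring of four atoms, C1, C4, O5 and H5, and the reaction as drawn is `C[OH:5].[H]/N=[C:4](/C)[C@H:1](N)O>>N[CH2:1]O.[H]/N=[C:4](/C)[O:5]C`. This step is classed by the bonds that change in it: a carbon-hydrogen bond forms, a carbon-oxygen bond forms, a carbon-carbon bond breaks and a hydrogen-oxygen bond breaks; the other members are steps that start from two molecules, taken from a public data set and computed anew, that share this pattern. The sorting looks at the changing bonds and at which of them share an atom, at nothing beyond in the molecules; the members hold up to 10 non-hydrogen atoms. Methanol, `C[OH:5]`, enters with O5 bearing its methyl group and H5. Its partner, `[H]/N=[C:4](/C)[C@H:1](N)O`, is built around C4 and C1. C4 is the imine carbon: a double bond joins it to a nitrogen carrying one hydrogen, and single bonds join it to a methyl group and to C1. C1 is a stereocentre as drawn, bearing an amino group, a hydroxyl group and one hydrogen besides C4. Two bonds break, O5-H5 and C1-C4, and two bonds form, C1-H5 and C4-O5. The new C4-O5 bond gives methyl acetimidate, `[H]/N=[C:4](/C)[O:5]C`, in which C4 now bears a methoxy group in place of C1. The new C1-H5 bond gives aminomethanol, `N[CH2:1]O`, in which C1 bears two hydrogens beside the amino and hydroxyl groups. In this class two molecules meet at the saddle point; its barriers here are measured from the separated molecules, at B3LYP-D3(BJ)/def2-SVP, gas phase, on that level's own geometries and harmonic frequencies. To the electronic barrier is added the change in zero-point energy, the energy that a molecule's vibrations keep even at absolute zero. A correction of -3.7 kcal/mol leads from this step's barrier of 69.6 kcal/mol in electronic energy to 65.9 kcal/mol with zero-point energy. 66 steps of the class are counted: their median correction is -3.2 kcal/mol, and four of five run from -4.1 kcal/mol to -1.3 kcal/mol; this step's correction lies inside that range. Taking 3.2 kcal/mol off the electronic barrier of each of these steps gave the one with zero-point energy to within 1.9 kcal/mol in at least four cases in five: the margin to keep. The rule's answer for this step is 66.4 kcal/mol, the calculated barrier 65.9 kcal/mol; they part by 0.5 kcal/mol: inside the margin. B3LYP-D3(BJ)/def2-SVP puts this step's electronic barrier too low: on the same geometries ωB97M-V/def2-TZVP gives 80.4 kcal/mol.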